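Which bonds have to be made and which broken to turn the two molecules on the left of `CO[B:3](OC)[CH2:6][C:1]#[CH:5].FC(F)[CH:8]=[O:4]>>CO[B:3](OC)[O:4][C@H:8](C(F)F)[CH:5]=[C:1]=[CH2:6]` into the one on the right?

As drawn, from left to right, this step is a propargylboration of an aldehyde, in which the far end of the triple bond takes the carbonyl carbon over a ring of six.

Two bonds are new on the product side. C5-C8 joins the terminal alkyne carbon to the carbonyl carbon, and B3-O4 joins boron to the carbonyl oxygen. One bond is gone: C6-B3, the link between boron and the methylene carbon.

What are the two molecules on the left? One is `[CH:5]#[C:1][CH2:6][B:3](OC)OC`, the dimethyl ester of propargylboronic acid. Its boron, B3, bears two methoxy groups, and its methylene carbon, C6, reaches the terminal carbon C5 through the alkyne carbon C1. The other is `[O:4]=[CH:8]C(F)F`, difluoroacetaldehyde. Its carbonyl carbon, C8, bears a hydrogen and the difluoromethyl group, and is double-bonded to O4.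

What stands on the right? One molecule, `[CH2:6]=[C:1]=[CH:5][C@H:8]([O:4][B:3](OC)OC)C(F)F`, which is both an allene and a borate ester. C5-C1 drops to a double bond and C1-C6 rises to a double bond, and C6 ends as the methylene end of the allene. O4-C8 drops to a single bond, and O4 becomes the third oxygen on B3.

Which centre is new? C8 is a stereocentre on the product side, drawn as one of its two mirror forms.

The class is one in which two molecules become one; geometries, harmonic frequencies and energies are all computed at B3LYP-D3(BJ)/def2-SVP in the gas phase; both reaction energies are differences between the separate, relaxed molecules of the two sides, product side less reactant side; 298.15 K, every species an ideal gas at 1 atm.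

This step's reaction energy: -55.8 kcal/mol in electronic energy, -41.4 kcal/mol in free energy; the correction is +14.4 kcal/mol.

Two molecules end as one, so free motion has turned into vibration: the entropy term alone comes to +11.6 kcal/mol; the remaining +2.8 kcal/mol of the correction comes from zero-point energy and thermal enthalpy.

Whatever the class, over 22,021 computed steps in which two molecules become one, the largest with 28 non-hydrogen atoms, around a median of +18.1 kcal/mol, four in five of the corrections lie from +16.1 kcal/mol to +19.7 kcal/mol; for a similar step of a class not counted here: add 18.1 kcal/mol to its electronic reaction energy; margin 2.0 kcal/mol. The margin is too narrow for some kinds of joining, though, whose correction is only about 15 kcal/mol.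

In this class by itself 34 steps are counted: a median correction of +15.9 kcal/mol, with four in five from +14.8 kcal/mol to +16.7 kcal/mol; the step told here stands under that range.

On a further step of the class the estimate of the reaction energy in free energy is its electronic reaction energy plus 15.9 kcal/mol, give or take 1.1 kcal/mol (how far that range reaches from its median); a margin here is on the correction alone, not on the reaction energy's own accuracy.

On this step, by the count of molecules alone, -55.8 kcal/mol plus 18.1 kcal/mol gives -37.7 kcal/mol, 3.7 kcal/mol from the computed -41.4 kcal/mol: outside the count's margin of 2.0 kcal/mol.

The class's rule, worked likewise: -55.8 kcal/mol plus 15.9 kcal/mol gives -39.9 kcal/mol, 1.5 kcal/mol from the computed -41.4 kcal/mol, outside the class's margin of 1.1 kcal/mol; here the class's rule comes nearer.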